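`O=[C:5]=[CH:2]Cl.Fc1cc(F)cc([CH:4]=[O:6])c1`

In every member the terminal ketene carbon C2 carries one hydrogen and the group that varies, and its neighbour C5 is the central ketene carbon, bonded to the ketene oxygen. The partner is the same throughout: `[O:6]=[CH:4]c1cc(F)cc(F)c1`, whose carbonyl carbon C4 bears one hydrogen and a phenyl ring with fluorines at both meta positions, and whose carbonyl oxygen is O6. The reaction of the chloro member is `O=[C:5]=[CH:2]Cl.Fc1cc(F)cc([CH:4]=[O:6])c1>>O=[C:5]1[C@H:2](Cl)[C@@H:4](c2cc(F)cc(F)c2)[O:6]1`. Two bonds form, C2-C4 and C5-O6, while C2-C5 drops to a single bond and C4-O6 drops to a single bond. The product of each member is a four-membered ring of three carbons and one oxygen, a lactone. The four ketenes differ only in the group on C2: chlorine in `O=[C:5]=[CH:2]Cl`, bromine in `O=[C:5]=[CH:2]Br`, fluorine in `O=[C:5]=[CH:2]F` and a methyl group in `C[CH:2]=[C:5]=O`. As drawn, the members fall into two groups: three place a halogen directly on C2, and the methyl member places a carbon there.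

From these structures the forecaster reasoned that O6 would add to C5 and that negative character would then gather on C2. The forecaster argued that a halogen would make C5 a better acceptor and would stabilise that charge on C2. It reasoned that larger and more polarizable halogens would do this best. Fluorine should suffer repulsion between its lone pairs and the density on C2, and it should also dull the ketene by partly donating into it. The methyl group should do the opposite of a halogen on both counts. The forecaster expected that bromo would have the lowest barrier, chloro the next, fluoro a higher one and methyl the highest.

In what comes next, the level is ωB97M-V/def2-TZVP//B3LYP-D3(BJ)/def2-SVP in the gas phase and the energies are given in electronic energy, unless something else is named; a barrier is counted from the separated molecules. The blind forecast that the barriers would rise in the order the bromo member, the chloro member, the fluoro member and the methyl member does not hold: in rising order of the barrier in electronic energy above the separated molecules at ωB97M-V/def2-TZVP//B3LYP-D3(BJ)/def2-SVP in the gas phase: the fluoro member, 11.3 kcal/mol; the chloro member, 16.6 kcal/mol; the bromo member, 18.4 kcal/mol; the methyl member, 22.7 kcal/mol. The barriers span a range of 11.4 kcal/mol between the lowest and the highest value of the barrier in electronic energy above the separated molecules at ωB97M-V/def2-TZVP//B3LYP-D3(BJ)/def2-SVP in the gas phase in the series.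

Where does the transition state stand along the path? The bond orders are of Wiberg's kind, in the IAO basis and the charges are IAO charges, at B3LYP-D3(BJ)/def2-SVP. The transition state is early in all four members. The two forming bonds have made 29% of their change in bond order on average at the transition state of the fluoro member, and the two forming bonds have made 36% of their change in bond order on average at the transition state of the chloro member. The two forming bonds have made 39% of their change in bond order on average at the transition state of the bromo member, and the two forming bonds have made 40% of their change in bond order on average at the transition state of the methyl member. Bond by bond, C5-O6 is further along than C2-C4 at the transition state of the chloro member, and C5-O6 is further along than C2-C4 at the transition state of the bromo member. At the transition state of the methyl member, C2-C4 is less advanced than C5-O6. Evenness across the bonds comes to a synchronicity of 0.57 at the transition state of the chloro member and a synchronicity of 0.58 at the transition state of the bromo member. For the other two members it comes to a synchronicity of 0.63 at the transition state of the fluoro member and a synchronicity of 0.64 at the transition state of the methyl member.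

The charges on the ketene atoms are the next quantity. At the central carbon, in rising order of the charge on C5 at the transition state: the fluoro member, 0.40 e; the chloro member, 0.43 e, and the methyl member, 0.43 e, and the bromo member, 0.44 e, about the same. At the terminal carbon, in rising order of the charge on C2 at the transition state: the bromo member, -0.40 e; the chloro member, -0.34 e; the methyl member, -0.28 e; the fluoro member, -0.04 e. Does the charge on C2 go along with the barrier here?

Among the four members, in four of the six pairs that differ in both, the lower barrier in electronic energy above the separated molecules at ωB97M-V/def2-TZVP//B3LYP-D3(BJ)/def2-SVP in the gas phase goes with the less negative charge on C2 at the transition state, in the other two with the more negative: the two do not go one way together.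

Now the reaction energies. For the ring formation as a whole, in rising order of the reaction energy in electronic energy between the separate, relaxed molecules of the two sides at ωB97M-V/def2-TZVP//B3LYP-D3(BJ)/def2-SVP in the gas phase: the fluoro member, -42.1 kcal/mol; the chloro member, -35.2 kcal/mol; the bromo member, -33.8 kcal/mol; the methyl member, -32.4 kcal/mol. Does the reaction energy go along with the barrier in this series?

Among the four members, the reaction energy between the separate, relaxed molecules of the two sides rises with the barrier in electronic energy above the separated molecules at ωB97M-V/def2-TZVP//B3LYP-D3(BJ)/def2-SVP in the gas phase.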